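What does an azide group next to a pyridine nitrogen do on its own, and how high is the barrier of that step?

Let us begin with the drawing: `Cc1cc[c:9]([N:3]=[N+:6]=[N-:2])[n:4]c1>>Cc1cc[c:9]2[n:3][n:6][n:2][n:4]2c1`. On the left stands a pyridine ring, six-membered, with one ring nitrogen, N4. Directly next to N4 sits the ring carbon C9, and C9 carries the azide group, a chain of three nitrogens. N3 is the nitrogen bonded to C9, N6 is the middle one with the formal plus charge, and N2 is the free end with the formal minus charge. The methyl group stands on the ring carbon across the ring from C9, and it is bonded to none of these atoms.

Now walk along the atoms, starting at the ring nitrogen: N4, C9, N3, N6, N2. That is a path of five atoms whose two ends, N4 and N2, have no bond between them on the left. On the right they have one. Compare the atoms on the two sides: every atom of the reactant is still there, nothing has left, and there is no second molecule, so the whole change happens inside one molecule. The product is drawn with a five-membered ring of four nitrogens and one carbon, fused to the six-membered ring. The two rings share one edge, and the atoms on that edge are the old ring nitrogen and the old ring carbon that carried the azide group. The formal plus and minus charges of the azide group are gone from the drawing, and the ring nitrogen now has three neighbours, the end nitrogen of the old chain among them. The methyl group stays on its carbon, untouched.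

So the one question the drawing leaves open is this: how high is the saddle point between these two structures?

Each number in a solvent rests on single points at the gas-phase geometries, in electronic energy at B3LYP-D3(BJ)/def2-SVP, and is set against the gas phase; the barrier is counted from the minimum at the reactant end of the path; up to 0.5 kcal/mol counts as about the same. The calculation gives this ring closure a barrier of 20.3 kcal/mol in the gas phase. The conductor-like model lowers the barrier by 1.5 kcal/mol in acetonitrile and lowers it by 0.7 kcal/mol in toluene. SMD lowers the barrier by 2.3 kcal/mol in acetonitrile and lowers it by 1.4 kcal/mol in toluene. The two continuum models part most for acetonitrile: SMD gives a barrier 0.8 kcal/mol lower than the conductor-like model. The charges are IAO charges. The labelled atoms are the ring carbon C9, the ring nitrogen N4 and the three azide nitrogens N3, N6 and N2; at them N4-N2 forms, C9-N3 gains double-bond character, and N3-N6 and N6-N2 drop in bond order. The labelled atoms bear 0.37 e less charge, whatever its sign, at the transition state than at the reactant end of the path. Take 100 steps computed alike whose labelled atoms bear over 0.10 e less charge, signs aside, at the transition state: acetonitrile in the conductor-like model lowers the barrier in 31 of them, leaves it about the same in 36 and raises it in 33; this step is among the 31 with the lower barrier; in SMD acetonitrile lowers this step's barrier.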